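Which bonds change in this step? Take the step as drawn: `C=C(C)[C@H]1C[C:4](=[O:7])c2ccccc2S1.[FeH2:8]<-1<-2(<-[P:6](C(C)C)(CC[NH:3]1CC[P:9]2(C(C)C)C(C)C)C(C)C)<-[C-]#[O+]>>C=C(C)[C@H]1C[C@@H:4]([O-:7])c2ccccc2S1.[FeH+:8]<-1<-2(<-[C-]#[O+])<-[P:6](C(C)C)(C(C)C)CC[NH:3]1CC[P:9]2(C(C)C)C(C)C`

In the drawing C4-H8a forms while Fe8-H8a breaks. What happens here is a hydride transfer from iron to a carbonyl carbon, which gives an ion pair. Read the metal first: Fe8 carries H8b and H8a, and N3 carries H3. The ligands on Fe8 at the start include carbon monoxide and an amine pincer with two diisopropylphosphino arms. The ketone carbon C4 carries O7 and belongs to a sulfur-containing ring fused to a benzene ring, and an isopropenyl group sits on the ring carbon bonded to sulfur. The geometries and energies are those of a neural network potential, OrbMol v2. At the start the two drawn molecules make up a single complex.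

The forecaster was given the structures, the type of step, the method and a remark on the start, but no number. The forecaster reasoned that the hydrides on iron each felt the strong push of the other, which left H8a unusually hydridic and weakly held. The phosphines, the amine and the isopropyl groups seemed to supply more electron density than the carbon monoxide withdrew, and a low barrier looked likely for this outer-sphere transfer. The forecaster expected H3 to stay on N3 and to form a hydrogen bond to O7, easing the growing negative charge and holding the ketone near the metal. Against that, the forecaster judged that the aryl ring with its sulfur donor made C4 less electrophilic than in a simple ketone, that rehybridising C4 cost conjugation, and that the substrate ring and the isopropyl arms added some steric strain, and it took these to push the barrier up. Separating charge in the gas phase looked costly, yet the alkoxide seemed likely to stay tightly held beside the cationic iron, and the new carbon-hydrogen bond would repay part of the cost, leaving the step mildly uphill. An uphill step, the forecaster concluded, pointed to a slightly late saddle point.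

Now the calculation. OrbMol v2 approximates ωB97M-V/def2-TZVPD; a small network trained at this level on similar steps corrected the electronic energies. All three points were computed with paired spins, as a singlet. Gas-phase electronic energy is meant, measured from the first minimum. This step has an activation barrier of 7.9 kcal/mol. Just one starting arrangement and conformer of the partners was followed. For the barrier the forecast came to 10.0 kcal/mol, 2.1 kcal/mol too high. The second minimum sits 4.7 kcal/mol above the first, which leaves a barrier that comes to 3.2 kcal/mol for the way back. On end minus start the forecaster named 4.0 kcal/mol, which is 0.7 kcal/mol too low. The electronic energies include no zero-point energy, while a hydrogen moves in this step.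

Now the geometry. C4-H8a comes to 1.59 Å in the transition state. The forecast of 1.60 Å for C4-H8a at the saddle lay 0.01 Å too long. At the saddle point Fe8-H8a stands at 1.67 Å. On Fe8-H8a at the saddle the forecaster named 1.68 Å, which is 0.01 Å too long. At the transition state N3-H3 reads 1.03 Å, and O7···H3 is 1.91 Å at the saddle. O7-C4 is 1.26 Å in the transition structure. Fe8-H8b reads 1.54 Å at the saddle. At the transition state Fe8-P6 stands at 2.20 Å, and Fe8-P9 measures 2.23 Å at the saddle point.

At the end H8a still bridges to Fe8, a contact that is not drawn. At the end H3 is still on N3 and holds O7, and the two ions lie together as a pair. This is a single step of the cycle, from a complex treated as formed. Bond lengths at the start and the end are left out, as too few were checked.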